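The reactant side shows a benzene ring that bears an allyloxy group and, meta to it, a hydroxymethyl group; the allyl chain ends in a terminal alkene. The product is a cyclohexadienone with the allyl group on a ring carbon next to the carbonyl group.

`OC[c:5]1c[c:9]([O:3][CH2:10][CH:7]=[CH2:8])[cH:4][cH:6][cH:1]1>>OC[C:5]1=C[C:9](=[O:3])[C@H:4]([CH2:8][CH:7]=[CH2:10])[CH:6]=[CH:1]1`

As drawn, C4-C8 forms and O3-C10 breaks, and six of the labelled atoms make up a chair-shaped ring at the transition state.

In the order reactant end of the path, transition state, product end, the bonds that change have these Wiberg orders (IAO basis, at B3LYP-D3(BJ)/def2-SVP): C4-C8 0.00, 0.37, 0.94; O3-C10 0.94, 0.30, 0.01; C9-O3 1.06, 1.44, 1.79; C10-C7 1.02, 1.51, 1.96; C4-C9 1.34, 1.17, 0.95; C7-C8 1.97, 1.43, 1.03; C4-C6 1.47, 1.26, 1.03; C6-C1 1.42, 1.59, 1.82; C1-C5 1.42, 1.25, 1.11.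

O3-C10 joins the ether oxygen to the methylene carbon of the allyl group, and C4-C8 joins the ring carbon ortho to that oxygen to the terminal alkene carbon. In the calculation, at the transition state O3-C10, which breaks, has gone through 69% of its change in bond order, the most among the bonds that form or break, and C4-C8, which forms, through 39%, the least.

The transition state has a single imaginary frequency of 387i cm-1; the stretching of the two forming and breaking bonds in that mode is shared about evenly: C4-C8 51%, O3-C10 49%.

In e, and once more in the order reactant end of the path, transition state, product end, the labelled atoms bear these IAO charges, at B3LYP-D3(BJ)/def2-SVP: C4 -0.18, -0.16, -0.15; C9 0.21, 0.27, 0.35; O3 -0.33, -0.45, -0.42; C10 -0.04, -0.15, -0.29; C7 -0.14, -0.16, -0.11; C8 -0.28, -0.20, -0.22; C6 -0.13, -0.13, -0.10; C1 -0.17, -0.17, -0.17; C5 0.00, 0.00, 0.02.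

O3 is the ether oxygen that becomes the carbonyl oxygen of the dienone, and C10 is the allyl methylene carbon bonded to it, which ends as the terminal alkene carbon of the product. The computed charges show that among the labelled atoms O3 and C10 have become more negative on the way to the transition state, by 0.12 e and 0.11 e, more than any other.

By the transition state about half of the shift in charge on the labelled atoms has taken place.

The Wiberg orders of an atom's own changing bonds, summed at the reactant end of the path, then at the transition state, then at the product end: O3 (O3-C10 and C9-O3): 2.00, 1.74, 1.80, with a value at the transition state that is neither its lowest nor its highest by as much as 0.10; C10 (O3-C10 and C10-C7): 1.96, 1.81, 1.97, with its lowest value at the transition state.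

For the passage of the allyl group from O3 to C4 the calculation gives a barrier in electronic energy above the reactant at its lowest located minimum at ωB97M-V/def2-TZVP//B3LYP-D3(BJ)/def2-SVP in the gas phase that comes to 40.0 kcal/mol.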